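`CC/[CH:5]=[N+:4](/C)[O-:1].C[Se][CH:8]=[CH2:9]>>CC[C@@H:5]1[N:4](C)[O:1][CH2:9][C@@H:8]1[Se]C`

`CC/[CH:5]=[N+:4](/C)[O-:1].C[CH:8]=[CH2:9]>>CC[C@@H:5]1[N:4](C)[O:1][CH2:9][C@@H:8]1C`

The pair shown is made of two reactions of a single class: each time, from left to right as drawn, a 1,3-dipolar cycloaddition of a nitrone to an alkene.

Same in both: the left-hand side holds the nitrone, with O1 on N4 and N4 double-bonded to C5; N4 carries a formal plus charge and O1 a formal minus charge. C5 also bears an ethyl group, N4 a methyl group. Its partner on the left is an alkene with the double bond C8-C9, where C9 is a terminal methylene end. The right-hand side of each reaction is a single neutral molecule with a five-membered ring running C5, N4, O1, C9, C8 and back to C5. Two bonds are new there in both the methylseleno member and the methyl member: C5-C8 forms and O1-C9 forms. C5-N4 drops to a single bond, and C8-C9 drops to a single bond; the formal charges on N4 and O1 are gone. The one group changed is the substituent on C8: the methylseleno group, bound through selenium, in the methylseleno member, and a methyl group in the methyl member. On the left it sits on the alkene carbon C8, on the right on the ring carbon C8, bonded to C5 and C9. Either way it stands directly on an atom whose bonds change.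

Which member has the lower, that is the more negative, reaction energy is said only for differences above 1.0 kcal/mol; neither the kind of energy nor the level changes: each number is an electronic reaction energy at B3LYP-D3(BJ)/def2-SVP; in the solvent model no structure is relaxed again: reactants and products stand as optimised in the gas phase; right-hand side less left-hand side, taken between the separate, relaxed molecules of the two sides: that is either member's reaction energy.

For the reaction energy in the gas phase the calculation returns -25.6 kcal/mol for the methylseleno member and -26.6 kcal/mol for the methyl member, 1.0 kcal/mol from each other: no lower member is named.

In a conductor-like polarizable continuum model of acetonitrile, -22.2 kcal/mol is computed as the reaction energy of the methylseleno member, -23.3 kcal/mol as that of the methyl member, so that the methyl member lies 1.1 kcal/mol lower.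

The difference, the methyl member's reaction energy less the methylseleno member's, is itself a reaction energy: that of a formal exchange, the methyl member's reaction run forwards and the methylseleno member's run backwards.

The step from the gas phase to the conductor-like model of acetonitrile changes the reaction energy of the methylseleno member by +3.4 kcal/mol and that of the methyl member by +3.3 kcal/mol: the difference goes from -1.0 kcal/mol to -1.1 kcal/mol, a change of 0.1 kcal/mol.

For this class the count runs over 542 pairs, which draw on 654 reactions: the median sizes are 4.0 kcal/mol for the shift of a reaction energy and 0.7 kcal/mol for the change of a difference; in eight pairs out of ten the change stays at 1.4 kcal/mol or less; for the 389 pairs that can be ranked in the gas phase, the ranking in the conductor-like model of acetonitrile is the same in 333, reversed in none and too close to call in 56; the pairs counted for the class include this pair.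

Given a further pair from this class, the difference in the conductor-like model of acetonitrile can be put equal to the one in the gas phase, a rule that is off by 1.4 kcal/mol or less eight times out of ten; the lower member stays the lower in 333 of 389 pairs that can be ranked; one reaction energy alone shifts by 4.0 kcal/mol in the median, at least double the 0.7 kcal/mol of a difference; the accuracy of the continuum model is not what these counts test.

This pair's own difference changes by 0.1 kcal/mol between the two settings, within the rule's 1.4 kcal/mol; and a ranking is possible in the conductor-like model of acetonitrile (the methyl member lower) but not in the gas phase.

How often such an estimate holds was counted on some computed cases of the class; for further cases it may hold less often.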